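The bonds to be made and broken carry their atom labels in the reaction as drawn: `C[C:6](=[O:9])/[C:5](C)=[C:1](\C)N>>C[C:6]1=[C:5](C)[C@@:1](C)(N)[O:9]1`. A class here gathers steps in which the same bonds change; in this step a carbon-oxygen bond forms, a carbon-carbon single bond becomes a double bond, a carbon-carbon double bond becomes a single bond and a carbon-oxygen double bond becomes a single bond; its fellow members are steps that start from one molecule, from a public data set, recomputed here. The class takes in which changing bonds share an atom and leaves out all else in a structure; in size the members go up to 8 non-hydrogen atoms. The reactant is one open-chain molecule with a ketone group and an amino group at the two ends of a carbon-carbon double bond. C6 is the ketone carbon: it bears a methyl group, holds O9 as its carbonyl oxygen and is joined to C5. C5 bears a methyl group and is doubly bonded to C1. C1 bears a methyl group and the amino group, and has no hydrogen. One bond forms, C1-O9, joining the carbonyl oxygen to the carbon that bears the amino group, and none breaks. C5-C1 drops to a single bond, C6-C5 rises to a double bond and C6-O9 drops to a single bond. At the saddle point C1, C5, C6 and O9 form a ring of four atoms. What is new in the product is a four-membered ring with one oxygen in it. C1 is now a saturated stereocentre bearing the ring oxygen, the amino group and a methyl group, and C6 bears the ring oxygen and a methyl group beside its double bond to C5. In this class one molecule passes through the saddle point; its barriers here are measured from the minimum at the reactant end of the path, at B3LYP-D3(BJ)/def2-SVP, gas phase, on that level's own geometries and harmonic frequencies. No vibration is ever at rest; what all of them keep at absolute zero is the zero-point energy, and its change enters the barrier. The electronic barrier of this step, 34.1 kcal/mol, becomes 33.6 kcal/mol with zero-point energy: the correction amounts to -0.5 kcal/mol. Over 108 counted steps of the class: a median correction of -0.9 kcal/mol, -1.6 kcal/mol to -0.3 kcal/mol for four in five; this step's correction lies inside that range. Taking 0.9 kcal/mol off the electronic barrier of each of these steps gave the one with zero-point energy to within 0.7 kcal/mol in at least four cases in five: the margin to keep. Applied here the rule yields 33.2 kcal/mol, the calculation 33.6 kcal/mol; that leaves 0.4 kcal/mol, which is inside the margin.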